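`C[B:9](C)[CH2:6]/[CH:1]=[CH:7]/CC#N`

Start with two bonds: B9-C7 has to be made and B9-C6 has to be broken in the reaction `C[B:9](C)[CH2:6]/[CH:1]=[CH:7]/CC#N>>C[B:9](C)[C@H:7](CC#N)[CH:1]=[CH2:6]`. As drawn, from left to right, this step is a 1,3-borotropic shift of an allylboron compound.

What is the reactant? Read it from the left. B9 is a boron atom with three carbon neighbours: two methyl groups and the methylene carbon C6. It carries no formal charge. C6 is joined to C1, and C1 is joined to C7 by a double bond, drawn trans. What does C7 carry? One hydrogen and a cyanomethyl group, which is a methylene carbon ending in the cyano group. C1 carries one hydrogen beyond its two carbon neighbours. You can now see the three-carbon allyl unit: C6, C1 and C7, with B9 on C6 at one end and the cyanomethyl group on C7 at the other. Which bonds stay as drawn? Those from boron to its two methyl groups, and all those of the cyanomethyl group.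

And the carbon-carbon bonds of the allyl unit? C6-C1 rises to a double bond, and C1-C7 drops to a single bond. What is new in the product? The new bond B9-C7 and a vinyl group, with the double bond C6-C1 and a terminal methylene at C6. C7 now bears boron, C1, the cyanomethyl group and one hydrogen, and it is drawn as a stereocentre of one configuration.

Barriers from the reactant at its lowest located minimum, in electronic energy, in the gas phase, on geometries optimised at B3LYP-D3(BJ)/def2-SVP. This step's barrier reads 15.2 kcal/mol at B3LYP-D3(BJ)/def2-SVP and 17.2 kcal/mol at B3LYP-D3(BJ)/def2-TZVP, a move by +2.0 kcal/mol. Among the 131 steps of its class computed alike the median move is +2.1 kcal/mol; between +1.6 kcal/mol and +3.0 kcal/mol lie eight of ten: this step lies inside that span. What to allow for on a next step of this class computed alike: 0.9 kcal/mol around the barrier at B3LYP-D3(BJ)/def2-SVP with the class's median added, as in eight of ten or more of these steps. This step's own sum, 17.3 kcal/mol, misses its barrier at B3LYP-D3(BJ)/def2-TZVP by 0.1 kcal/mol: within the allowance; with nothing added the two barriers lie 2.0 kcal/mol apart; this step is itself among the 131 steps counted.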